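`[CH:3]#[N+:5][CH2-:2].Clc1cccc([C:6]#[CH:8])c1>>Clc1cccc([C:6]2=[CH:8][CH2:2][N:5]=[CH:3]2)c1`

`c1ccc([C:3]#[N+:5][CH2-:2])cc1.Clc1cccc([C:6]#[CH:8])c1>>Clc1cccc([C:6]2=[CH:8][CH2:2][N:5]=[C:3]2c2ccccc2)c1`

One class holds both reactions shown: taken from left to right as drawn, either one is a 1,3-dipolar cycloaddition of a nitrile ylide to an alkyne.

One group separates the two reactions: the hydrogen member carries a hydrogen on C3, and the phenyl member carries a phenyl ring on that same carbon. The left-hand side of each reaction holds two molecules. One is the nitrile ylide, a chain running from C3 through N5 to C2, with a triple bond on the C3 side of the nitrogen, a positive formal charge on N5 and a negative formal charge on the methylene carbon C2. The other, the same in both members, is the alkyne, with a meta-chlorophenyl group on C6 and a hydrogen on C8. The right-hand side of each reaction holds one molecule with no formal charges: a five-membered ring of four carbons and one nitrogen, running C6, C8, C2, N5, C3. Two new bonds stand there that the left-hand side does not have: C3-C6 and C2-C8. Two triple bonds are gone, each with a double bond in its place: C6-C8, and the one at the nitrogen. The changed group sits directly on C3, an atom whose bonds change. On the left-hand side, C3 is the end of the ylide chain, bonded to N5. On the right-hand side, C3 is a ring carbon, bonded to N5 and C6.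

Reaction energies are ranked with their signs, the more negative being the lower, and not ranked at 1.0 kcal/mol or less apart; neither kind of energy has structures of its own: structures and harmonic frequencies are those of B3LYP-D3(BJ)/def2-SVP; for both members the reaction energy is taken between the separate, relaxed molecules of the two sides, right-hand side less left-hand side; the reaction energies compared come from the single level B3LYP-D3(BJ)/def2-SVP, for the gas phase; free energy is meant at 298.15 K, with each molecule as an ideal gas at 1 atm; two molecules end as one in both reactions: translation and rotation are given up for vibration, a loss of entropy that the free energy counts and the electronic energy does not. For the reaction energy in electronic energy the calculation returns -92.2 kcal/mol for the hydrogen member and -91.5 kcal/mol for the phenyl member: too close to call, the difference being 0.7 kcal/mol. In free energy the reaction energy of the hydrogen member is -73.4 kcal/mol and that of the phenyl member -71.8 kcal/mol: a difference of 1.6 kcal/mol, and the hydrogen member lies lower. Run the phenyl member's reaction forwards and the hydrogen member's backwards, on paper: the energy of that exchange is the phenyl member's reaction energy less the hydrogen member's. The shifts from electronic energy to free energy are +18.8 kcal/mol (the hydrogen member) and +19.7 kcal/mol (the phenyl member); that takes the difference from +0.7 kcal/mol to +1.6 kcal/mol: a change of 0.9 kcal/mol. The count for this class covers 175 pairs built from 187 reactions: by size, reaction energies shift by 19.3 kcal/mol in the median and differences change by 0.4 kcal/mol; eight in ten differences change by no more than 0.8 kcal/mol; a lower member is named in electronic energy in 99 pairs; in free energy that member stays lower in 82, gives way in none, and the call is too close in 17; this pair was itself counted. For a pair of the class that was not counted, carry the difference in electronic energy over unchanged; eight times out of ten the difference in free energy lies within 0.8 kcal/mol of that; in 82 of the 99 ranked pairs the lower member stays the same; the 0.4 kcal/mol of a difference compares with 19.3 kcal/mol for a reaction energy on its own: at least double; the accuracy of the harmonic treatment is not what these counts test. This pair: a change of 0.9 kcal/mol in the difference, outside the 0.8 kcal/mol that covers eight pairs in ten; the call is too close in electronic energy; in free energy the lower reaction energy belongs to the hydrogen member.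

How often such an estimate holds was counted on some computed cases of the class; for further cases it may hold less often.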